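Start from the drawing, with the groups around the reacting atoms: `CC[N+:2](=[CH2:4])[O-:6].O=C1OC[CH:1]=[CH:5]1>>CC[N:2]1[CH2:4][C@@H:5]2C(=O)OC[C@@H:1]2[O:6]1`. As drawn, from left to right, this step is a 1,3-dipolar cycloaddition of a nitrone to an alkene. In the nitrone, N2 carries an ethyl group, a double bond to the methylene carbon C4 and a single bond to O6, with a formal plus charge on N2 and a formal minus charge on O6. The other molecule is a five-membered unsaturated lactone. Its alkene carbon C5 is bonded directly to the carbonyl carbon of the ester group, while C1 is bonded to the ring methylene that bears the ring oxygen. Each alkene carbon has one hydrogen. Two bonds form: C4-C5 and O6-C1. C4-N2 drops to a single bond, and C5-C1 drops to a single bond. Note for later: the product has a new five-membered ring made of N2, C4, C5, C1 and O6, fused to the lactone at C5-C1. Neither N2 nor O6 has a formal charge there, and C5 and C1 are both drawn as stereocentres. The structures are the gas-phase ones throughout, and a solvent model is laid on them in single-point calculations; every barrier is taken from the separated molecules; one level serves throughout, B3LYP-D3(BJ)/def2-SVP, and the energies are electronic. The barrier of this step is 6.5 kcal/mol in a conductor-like polarizable continuum model of acetonitrile, 5.9 kcal/mol in the SMD (solvation model based on density) continuum model of acetonitrile, a shift of -0.6 kcal/mol with the change of model. In the class as counted, 513 steps, the median of the shifts is -0.6 kcal/mol, and -1.0 kcal/mol to -0.1 kcal/mol is the span of eight in ten; this step, itself counted, lies within that span. Where a further step of this class comes in, the estimate of the barrier in the SMD model of acetonitrile is the value in the conductor-like model of acetonitrile less 0.6 kcal/mol; the margin on that is 0.5 kcal/mol (so far does the span reach from its median); such a margin leaves each model's own error aside; with 0.5 kcal/mol of margin on 0.6 kcal/mol, eight cases of ten share the sign of the shift, while its size runs from -1.0 kcal/mol to -0.1 kcal/mol. Put to this step, the rule gives 6.5 kcal/mol less 0.6 kcal/mol, or 5.9 kcal/mol: to the tenth the barrier computed in the SMD model of acetonitrile; had nothing been taken off, 0.6 kcal/mol would lie between the two.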